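Question: which bonds change when the two molecules of this step combine, and what barrier does the calculation give for it? Answer: in `O=c1o[cH:2][cH:8][cH:4][cH:9]1.Brc1ccc([CH:5]=[CH2:3])cc1>>O=C1O[C@H:2]2[CH:8]=[CH:4][C@@H:9]1[CH2:3][C@@H:5]2c1ccc(Br)cc1`, the ring oxygen sits on C2, the carbonyl carbon sits on C9, and the bromophenyl group sits on C5. As drawn, from left to right, this step is a Diels-Alder reaction of a 2-pyrone with an alkene. The pyrone `O=c1[cH:9][cH:4][cH:8][cH:2]o1` is a six-membered ring of five carbons and one oxygen, with a carbonyl group beside the ring oxygen. C2, C8, C4 and C9 run in a row from the ring oxygen round to the carbonyl carbon, and each carries one hydrogen. The alkene `[CH2:3]=[CH:5]c1ccc(Br)cc1` is a styrene with a bromine on the ring position opposite the vinyl group. C5 is the vinyl carbon that carries the aromatic ring and one hydrogen, and C3 is the methylene end. Two bonds form: C9-C3 joins the ring carbon next to the carbonyl carbon to the methylene end, and C2-C5 joins the ring carbon next to the ring oxygen to the aryl-bearing carbon. In the pyrone, C9-C4 and C8-C2 each drop to a single bond, and C4-C8 rises to a double bond. In the alkene, C3-C5 drops to a single bond. The product `O=C1O[C@H:2]2[CH:8]=[CH:4][C@@H:9]1[CH2:3][C@@H:5]2c1ccc(Br)cc1` holds one new six-membered ring, made of carbon alone and spanned by the ester group. C2 now bears the ester oxygen, C5 and one hydrogen; C9 bears the carbonyl carbon, C3 and one hydrogen; C3 is a methylene link; C5 bears the bromophenyl group, C2, C3 and one hydrogen. Barriers from the separated molecules, in electronic energy, in the gas phase, on geometries optimised at B3LYP-D3(BJ)/def2-SVP. Between M06-2X/def2-TZVP and ωB97M-V/def2-TZVP this step's barrier moves by +0.2 kcal/mol: from 18.5 kcal/mol to 18.7 kcal/mol. Over 31 steps of the class, computed alike, that change has a median of 0.0 kcal/mol; its middle eight tenths run from -0.4 kcal/mol to +0.5 kcal/mol: this step lies inside that span. A small median move, 0.0 kcal/mol: on a next step of this class computed alike allow for 0.5 kcal/mol around the barrier at M06-2X/def2-TZVP with the median added: so near the sum came to the barrier at ωB97M-V/def2-TZVP in eight of ten or more of these steps. On this step itself 18.5 kcal/mol with the median added gives 18.5 kcal/mol, 0.2 kcal/mol from the 18.7 kcal/mol at ωB97M-V/def2-TZVP: within that allowance.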